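`COC(=O)[C:5](C#N)=[N+:7]=[N-:9].C[C:1]#[C:3]C#N`

Student: When these two molecules join, what happens along the way from the separate partners to the ring?

Tutor: Start with the ring of five atoms in which the bonds change: C5, N7 and N9 from one partner, C1 and C3 from the other. The first partner is `COC(=O)[C:5](C#N)=[N+:7]=[N-:9]`. Its C5 carries a methyl ester group and a cyano group, and it is joined to N7, which bears the formal positive charge; N9 at the end bears the formal negative charge. The second partner is `C[C:1]#[C:3]C#N`, an alkyne with a methyl group on C1 and a cyano group on C3. The product is `COC(=O)[C@@:5]1(C#N)[N:7]=[N:9][C:1](C)=[C:3]1C#N`.

Read the drawn structures side by side. C5-C3 forms and N9-C1 forms, and these two new bonds close a ring of five atoms in the product. Inside that ring, C5-N7 drops to a single bond, and C3-C1 drops to a double bond. The ester carbonyl group stands in an s-cis arrangement with the reacting C5-N7 double bond at the transition state.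

That leaves several questions open. How long are the two new bonds at points along the path? Where on that path does the transition state lie? Do the bond changes come in one stage or in several? How high is the barrier?

Two conventions are needed for this. On energies, what follows is electronic energy at B3LYP-D3(BJ)/def2-SVP in the gas phase wherever nothing else is named, with each barrier counted from the complex of the two partners. On bonding, by bond order is meant the Wiberg bond order in the IAO basis.

Now walk from the reactant end. Look at the two gaps that have to close, the one between C5 and C3 and the one between N9 and C1. In the calculation, 4% into the stretch of the path in which the bonds change, the electronic energy at B3LYP-D3(BJ)/def2-SVP in the gas phase stands at 16.0 kcal/mol above the complex of the two partners; C5-C3 is 2.62 Å long (bond order 0.05), N9-C1 is 2.45 Å long (0.08).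

Next, keep your eye on the same two contacts near the middle of the stretch. There, 52% into that stretch the energy stands at 22.2 kcal/mol; C5-C3 is 2.14 Å long (bond order 0.44), N9-C1 is 1.93 Å long (0.56).

Where does each new bond pass the midpoint of its own change? For the carbon-carbon contact, C5-C3 reaches half of its change at 55% of the stretch of the path in which the bonds change. For the nitrogen-carbon contact, N9-C1 reaches half of its change at 50% of that stretch.

How many stages does the whole change take? The computed bond orders say that along the path the bonds change in one stage.

Where is the top of the profile? On this path the transition state comes at 37% of the stretch of the path in which the bonds change, and judged by how far the bond changes have come, the transition state is early.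

What remains is the height of that top. The path itself has a barrier in electronic energy above the complex of the two partners at B3LYP-D3(BJ)/def2-SVP in the gas phase that comes to 25.3 kcal/mol. A second energy evaluation on the same geometries yields a barrier in electronic energy above the complex of the two partners at ωB97M-V/def2-TZVP//B3LYP-D3(BJ)/def2-SVP in the gas phase that comes to 27.8 kcal/mol.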